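The forecaster's first thought on seeing `C=C1O[C:2]2(O)[CH2:6][C:3]12[OH:9]` was that the three-membered ring of C2, C3 and C6 should open while the hydroxyl group on C3 moves over to C2. What the drawn structures require is plain enough. C2-C6 breaks, C3-O9 breaks, C2-O9 forms, and C3-C6 rises to a double bond, which gives `C=C1O[C:2](O)([OH:9])[C:3]1=[CH2:6]`. C2 carries a ring oxygen and a hydroxyl group already, and in the product it carries a second hydroxyl group as well.

The forecaster reasoned that the two oxygen atoms on C2 would ease the electron deficiency developing there as C2-C6 stretches. It reasoned that the cost of stretching that ring bond should make up the main part of the barrier, and that the oxygen substituents should take some of that cost away. The forecaster thought that moving an oxygen from one carbon to its neighbour would add a price of its own. For the geometry it expected C2-C6 to be clearly elongated at the saddle point. C3-O9 should also be stretched but less far along, since the forecaster pictured O9 bridging C2 and C3 almost evenly. Both breaking bonds were expected to be advanced while the new bonds would still be forming, so the forecaster concluded that the transition state should lie in the middle of the path.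

Now the calculation, geometry first. The reacting atoms C2, C3, C6 and O9 form a ring of four atoms at the saddle point, which has a single imaginary frequency of 446i cm-1. For reference, the starting structure has C2-C6 measuring 1.49 Å at the reactant end of the path. The optimised saddle point shows C2-C6 measuring 2.52 Å at the transition state. On that distance, the forecast of 2.15 Å for C2-C6 was 0.37 Å too short. The other breaking bond starts from C3-O9 measuring 1.37 Å at the reactant end of the path, and at the top I find C3-O9 measuring 1.73 Å at the transition state. The forecast of 1.95 Å for C3-O9 was 0.22 Å too long. The new bond is found with C2-O9 measuring 2.26 Å. So O9 sits closer to C3 than to C2, and bridges them less evenly than the forecaster pictured.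

Next question: how far has each bond come? A note on definitions for later: by bond order is meant the Wiberg bond order in the IAO basis, by charge the IAO charge, at B3LYP-D3(BJ)/def2-SVP. Going through the bonds, C2-C6 has made 89% of its change in bond order at the transition state, and C3-O9 has made 55% of its change in bond order. For the bond being made, C2-O9 has made 14% of its change in bond order. Averaging, the three forming and breaking bonds have made 53% of their change in bond order on average. As for where the saddle point lies on the path, the blind forecast that the transition state would be central holds: the transition state is central.

Which motion carries the system over the top? In the calculation, of the stretching of the three forming and breaking bonds in the imaginary mode, C3-O9 makes up 87%.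

Finally the energies. Convention for these notes: energies are given in electronic energy at ωB97M-V/def2-TZVP//B3LYP-D3(BJ)/def2-SVP in the gas phase, unless something else is named, and a barrier is counted from the minimum at the reactant end of the path. The step ends with a reaction energy in electronic energy between the minima at the two ends of the path at ωB97M-V/def2-TZVP//B3LYP-D3(BJ)/def2-SVP in the gas phase that comes to -26.6 kcal/mol. The climb comes out as a 55.0 kcal/mol barrier in electronic energy above the minimum at the reactant end of the path at ωB97M-V/def2-TZVP//B3LYP-D3(BJ)/def2-SVP in the gas phase. Checked against that number, the blind forecast of 31.0 kcal/mol for the barrier in electronic energy above the minimum at the reactant end of the path at ωB97M-V/def2-TZVP//B3LYP-D3(BJ)/def2-SVP in the gas phase was 24.0 kcal/mol too low.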